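I start at the reactant end of the path, where every bond stands as drawn. The reaction is `C/[N+:7]([CH2-:8])=[CH:3]/C.CO[CH:5]=[CH2:2]>>CO[C@H:5]1[C@H:3](C)[N:7](C)[CH2:8][CH2:2]1`. As drawn, from left to right, this step is a 1,3-dipolar cycloaddition of an azomethine ylide to an alkene.

I take the ylide apart atom by atom. N7 carries a methyl group and a formal positive charge. C8 is a methylene carbon bonded to N7, and it carries a formal negative charge. C3 carries a methyl group and a hydrogen, and it is drawn double to N7. Now the alkene, `[CH2:2]=[CH:5]OC`. C5 bears the methoxy group through oxygen. C2 is the terminal methylene carbon. C5 and C2 are drawn double to each other.

I pair the ends. C3 goes with C5, and C8 goes with C2. Those are the two bonds that form: C3-C5 and C8-C2. C3-N7 drops to a single bond. C5-C2 drops to a single bond. N7 is neutral in the drawn product and keeps its methyl group. The drawn product, `CO[C@@H:5]1[CH2:2][CH2:8][N:7](C)[C@H:3]1C`, holds a ring of five atoms: N7, C3, C5, C2 and C8. C5 keeps the methoxy group, and C3 keeps its methyl group. The methyl group on C3 and the methyl group on N7 take no part in the bond changes as drawn. The transition state is endo, with the methoxy group as the reference group.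

Before any number, I fix the terms. Here the level is B3LYP-D3(BJ)/def2-SVP in the gas phase, energies are told in electronic energy and a barrier is measured from the complex of the two partners, save where something else is named. Bond orders are Wiberg bond orders in the IAO basis.

I watch C3-C5 and C8-C2. 24% of the way along the stretch of the path in which the bonds change, the electronic energy at B3LYP-D3(BJ)/def2-SVP in the gas phase lies 5.0 kcal/mol above the complex of the two partners; C3-C5 measures 2.54 Å (bond order 0.18), C8-C2 measures 2.53 Å (0.19).

Where does the transition state lie? The transition state comes at 34% of the stretch of the path in which the bonds change.

How high is the climb to it? The calculation gives a barrier of 5.7 kcal/mol in electronic energy above the complex of the two partners at B3LYP-D3(BJ)/def2-SVP in the gas phase. Beside it stands a barrier of 7.3 kcal/mol in electronic energy above the complex of the two partners at ωB97M-V/def2-TZVP//B3LYP-D3(BJ)/def2-SVP in the gas phase.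

How far have the bond changes come at that point? Judged by how far the bond changes have come at the transition state, 27% on average (under 40% early, over 60% late), the transition state is early; the per cent of the stretch says where it lies on the way, which is another measure. The path has a single stage.

I go on to C3-C5 and C8-C2 once more. 100% of the way along the stretch of the path in which the bonds change, the electronic energy at B3LYP-D3(BJ)/def2-SVP in the gas phase lies 45.6 kcal/mol below the complex of the two partners; C3-C5 measures 1.72 Å (bond order 0.89), C8-C2 measures 1.64 Å (0.96).

At 100% of that stretch the path is not yet at its end: the energy there lies 9.0 kcal/mol above the minimum at the product end of the path. The step comes out with a -54.6 kcal/mol reaction energy in electronic energy between the minima at the two ends of the path at B3LYP-D3(BJ)/def2-SVP in the gas phase.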